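`C[C:5]#[N+:4][CH-:2][C:1](Oc1ccccc1)=[CH2:6]`

A methyl group on C5 and a phenoxy group on C1 are the two substituents at the reacting atoms of `C[C:5]#[N+:4][CH-:2][C:1](Oc1ccccc1)=[CH2:6]>>C[C:5]1=[N:4][CH:2]=[C:1](Oc2ccccc2)[CH2:6]1`. The step drawn here, read from left to right, is a 1,5-electrocyclisation of a C-vinyl nitrile ylide.

The reactant is an open chain of five atoms, C5, N4, C2, C1 and C6, in that sequence, with the methyl group and the phenoxy group as its branches. The chain carries two formal charges: a positive one on N4 and a negative one on C2. C5 is joined to N4 by a triple bond, and N4 is joined to C2 by a single bond. C2 bears one hydrogen and has a single bond to C1. C1 holds the oxygen of the phenoxy group and has a double bond to C6, a methylene end with two hydrogens. C5 and C6 are the two ends of the chain, and the reactant has no bond between them.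

One bond forms in this step: C5-C6 closes the chain. No bond breaks as drawn. Three bonds change their drawn order: C5-N4 drops from a triple to a double bond, C1-C6 drops to a single bond, and C2-C1 rises to a double bond. The two formal charges are absent from the drawn product. No hydrogen changes its place: C2 has one on both sides of the reaction, and C6 has two. The phenyl ring and its oxygen stay attached to C1, and the methyl group stays attached to C5.

The product is a neutral five-membered ring of four carbons and one nitrogen, with C6 as a ring methylene joining C5 and C1.

B3LYP-D3(BJ)/def2-SVP for energies, geometries and harmonic frequencies alike, an ideal gas at 298.15 K and 1 atm; in this class one molecule passes through the saddle point, and barriers count from the reactant at its lowest located minimum. A Gibbs free energy of activation adds to the electronic barrier the changes in zero-point energy, thermal enthalpy and, times minus the temperature, entropy. The barrier goes from 13.6 kcal/mol in electronic energy to 15.0 kcal/mol in free energy: by +1.4 kcal/mol. The entropy term alone comes to +2.3 kcal/mol: a single molecule keeps its translation and nearly all its rotation on the way to the saddle point. 66 reactions of the class are counted: their median correction is +0.7 kcal/mol, and four of five run from -0.2 kcal/mol to +1.0 kcal/mol; here it lies over that range. For a further reaction of the class: its electronic barrier plus 0.7 kcal/mol, margin 0.9 kcal/mol: enough in at least four of five counted reactions. Here: 13.6 kcal/mol plus 0.7 kcal/mol makes 14.3 kcal/mol, against 15.0 kcal/mol computed: 0.7 kcal/mol apart, inside the margin; the margin is the longer of that range's two sides from the median, so a reaction beyond the end nearer the median can still lie inside it.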